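`C/[N:9]=[N+:2](\C)[N-:3]c1cc(F)cc(F)c1.Cl[C:5]#[CH:8]>>C[N:9]1[N:2](C)[N:3](c2cc(F)cc(F)c2)[C:5](Cl)=[CH:8]1`

`C/[N:9]=[N+:2](\C)[N-:3]C1CCC1.Cl[C:5]#[CH:8]>>C[N:9]1[N:2](C)[N:3](C2CCC2)[C:5](Cl)=[CH:8]1`

One class holds both reactions shown: taken from left to right as drawn, either one is a 1,3-dipolar cycloaddition of an azimine to an alkyne.

The one change between the two reactions lies on N3: the 3,5-difluorophenyl member carries a 3,5-difluorophenyl ring there, and the cyclobutyl member a cyclobutyl ring. In each member the left-hand side holds two separate molecules. One is the azimine, an open chain of three nitrogens, N9, N2 and N3, with a methyl group on N9 and another on N2; N2 bears a formal positive charge, N3 a formal negative charge, and N9-N2 is drawn as a double bond. The other molecule is the same in both members: an alkyne whose triple bond joins C5, bearing chlorine, to C8, bearing hydrogen. The right-hand side of each member is one neutral molecule with a ring of five atoms: N9, N2, N3, C5 and C8. Two bonds are new there, N9-C8 and N3-C5. N9-N2 drops to a single bond, and C8-C5 is a double bond where the left-hand side has a triple bond; the two formal charges are gone. The changed group is bonded directly to N3 on both sides, through one of its ring carbons, and N3 is an atom whose bonds change: on the right-hand side it is also bonded to C5.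

At neither level is a structure relaxed again: reactants and products stand as optimised at B3LYP-D3(BJ)/def2-SVP; the four reaction energies are electronic energies, computed for the gas phase; a difference of 1.0 kcal/mol or less is too close to call; above that, the lower reaction energy is the more negative or less positive one; both reaction energies are defined alike: the difference between the separate, relaxed molecules of the two sides, with the left-hand side subtracted.

Taken at B3LYP-D3(BJ)/def2-SVP, the reaction energy is -59.7 kcal/mol in the 3,5-difluorophenyl member's case and -61.0 kcal/mol in the cyclobutyl member's: a difference of 1.3 kcal/mol, and the cyclobutyl member lies lower.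

For the reaction energy at B3LYP-D3(BJ)/def2-TZVP the calculation returns -51.5 kcal/mol for the 3,5-difluorophenyl member and -52.8 kcal/mol for the cyclobutyl member; the two differ by 1.3 kcal/mol, with the cyclobutyl member the lower.

Subtracting the 3,5-difluorophenyl member's reaction energy from the cyclobutyl member's gives the energy of a formal exchange: the cyclobutyl member's reaction forwards, the 3,5-difluorophenyl member's backwards.

The 3,5-difluorophenyl member's reaction energy shifts by +8.2 kcal/mol between B3LYP-D3(BJ)/def2-SVP and B3LYP-D3(BJ)/def2-TZVP; the cyclobutyl member's shifts by +8.2 kcal/mol; the difference is -1.3 kcal/mol both times: unchanged to the tenth.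

From 390 reactions of this class 590 pairs were formed and counted: a reaction energy shifts by 9.5 kcal/mol in the median, a difference by 1.1 kcal/mol (sizes only); eight in ten differences change by 1.8 kcal/mol at most; a lower member is named at B3LYP-D3(BJ)/def2-SVP in 463 pairs; at B3LYP-D3(BJ)/def2-TZVP that member stays lower in 425, gives way in none, and the call is too close in 38; this pair was itself counted for the class.

If a pair is a new one of this class, the difference at B3LYP-D3(BJ)/def2-TZVP can be put equal to the one at B3LYP-D3(BJ)/def2-SVP, a rule that is off by 1.8 kcal/mol or less eight times out of ten; in 425 of the 463 ranked pairs the lower member stays the same; for a single reaction energy the median shift is 9.5 kcal/mol: at least twice a difference's 1.1 kcal/mol; the accuracy of either level is not what these counts test.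

The rule holds exactly here: the difference is the same to the tenth at both settings; and the cyclobutyl member keeps the lower reaction energy from B3LYP-D3(BJ)/def2-SVP to B3LYP-D3(BJ)/def2-TZVP.

How often such an estimate holds was counted on some computed cases of the class; for further cases it may hold less often.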